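Which bonds have to be made and broken in `C=C=[C:1]=[C:4]=[C:8](C)[NH2:7]>>C=C=[C:1]1[C-:4]=[C:8](C)[NH2+:7]1`?

In this step a carbon-nitrogen bond forms and a carbon-carbon double bond becomes a single bond; the steps of its class, steps that start from one molecule, taken from a public data set and computed anew, all share this pattern of bonds between the same elements. For the class it counts which bonds change and which of them share an atom, nothing else in the molecule; no member has more than 10 non-hydrogen atoms.

N7-C1 is the one bond to be made, and the drawing breaks none outright. The reactant is a single open-chain molecule, neutral and without a ring. Five carbons stand in a row, joined by four double bonds, running from a methylene end through an unlabelled carbon to C1, C4 and C8. Neither C1 nor C4 bears a hydrogen. C8 ends the row and carries two groups, a methyl group and the amino group, whose nitrogen N7 holds two hydrogens. Along the chain, three bonds separate N7 from C1, by way of C8 and C4. The new bond joins these two atoms, and C4-C1 drops to a single bond. The product has a four-membered ring made up of C1, C4, C8 and N7. C1 now bears N7, C4 and, outside the ring, a double bond to the two remaining carbons of the old chain. N7, with its two hydrogens, now bears a formal positive charge, and C4 bears a formal negative charge, while the molecule as a whole stays neutral.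

The two barriers are taken from the minimum at the reactant end of the path; one level serves throughout, B3LYP-D3(BJ)/def2-SVP, for geometries and harmonic frequencies too; free energies are for an ideal gas at 1 atm, 298.15 K; in this class one molecule passes through the saddle point. Three terms lead from the electronic barrier to the free energy of activation: zero-point energy, thermal enthalpy, and minus the temperature times the entropy, each as a change. This step has an electronic barrier of 68.4 kcal/mol; in free energy it stands at 67.9 kcal/mol: a correction of -0.5 kcal/mol. The class is counted over 77 steps: their median correction is -1.3 kcal/mol, and four in five of them fall between -2.6 kcal/mol and 0.0 kcal/mol; the step told here lies inside that range. An estimate for a further step of the class: its electronic barrier with 1.3 kcal/mol taken off, give or take 1.3 kcal/mol; at least four counted steps in five bear that out. For this step the median correction gives 67.1 kcal/mol, the computed barrier 67.9 kcal/mol: a gap of 0.8 kcal/mol, inside the margin.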